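The ring of atoms in which the bonds change has five members at the saddle point, and they come from two molecules: `CC(C)/[CH:7]=[S+:6]/[O-:2].C/[CH:4]=[CH:5]\C=O>>CC(C)[C@H:7]1[S:6][O:2][C@@H:4](C)[C@H:5]1C=O`. As drawn, from left to right, this step is a 1,3-dipolar cycloaddition of a sulfine (a thiocarbonyl oxide) to an alkene. The saddle point of this step has the shape called endo, with the aldehyde's carbonyl group s-trans to the reacting double bond beside it.

Which atoms does the sulfine bring to that ring? The sulfine `CC(C)/[CH:7]=[S+:6]/[O-:2]` brings C7, S6 and O2. C7 is doubly bonded to S6, S6 carries a formal positive charge, and O2, bonded to S6, carries a formal negative charge.

Which atoms does the alkene bring? The alkene `C/[CH:4]=[CH:5]\C=O` brings C4 and C5, joined by a double bond.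

What sits on these atoms? C7 bears an isopropyl group and one hydrogen, and the isopropyl group stands trans to O2 across the double bond as drawn. S6 has C7 and O2 as its two neighbours, and O2 has S6 alone. C4 bears a methyl group and one hydrogen. C5 bears an aldehyde group and one hydrogen, so a carbonyl group stands right next to a reacting atom. The methyl group and the aldehyde group stand cis across the double bond as drawn.

Which bonds are new? Two bonds form. C7-C5 is a new bond, and it joins the carbon of the sulfine to the alkene carbon with the aldehyde group. O2-C4 is a new bond, and it joins the oxygen of the sulfine to the alkene carbon with the methyl group.

What becomes of the bonds already there? C7-S6 drops to a single bond. C5-C4 drops to a single bond. Between S6 and O2 the drawing has a single bond on both sides of the arrow, and the formal charges on these two atoms are gone on the right-hand side.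

What stands at the end? The product `CC(C)[C@H:7]1[S:6][O:2][C@@H:4](C)[C@H:5]1C=O` is a ring that runs from C7 through S6, O2, C4 and C5 back to C7. The isopropyl group sits on C7, the methyl group on C4 and the aldehyde group on C5, and these three ring carbons are drawn as stereocentres.

At B3LYP-D3(BJ)/def2-SVP in the gas phase: electronic energies, counted from the complex of the two partners; a bond's progress is the share made of its change in Wiberg bond order between the path's two ends. 13.1 kcal/mol up to the saddle point, -28.9 kcal/mol from end to end of the path. The saddle point has C7-C5 at 2.36 Å (bond order 0.31) and O2-C4 at 1.96 Å (bond order 0.43). The 299 steps of its class, computed alike, have a median of 37% for how far the two forming bonds have come at the saddle point, and eight of ten lie between 33% and 39%; here it is 38% on the mean: this step lies at the upper edge of that span, within a point of its end. Cut in two at their median reaction energy, -30.6 kcal/mol, these steps part so: the more downhill half has its saddle points at a median of 36%, the other half at 38%: in this class the bonds have come less far at the saddle points of the more downhill steps; this step is of the less downhill half. Three classes, computed alike and ordered by their median reaction energies, each with that median and, behind it, the median of how far the bonds have come at its saddle points: a 1,3-dipolar cycloaddition of a nitrone to an alkyne, 223 steps: -43.3 kcal/mol, 31%; this step's class, 299 steps: -30.6 kcal/mol, 37%; a cheletropic loss of carbon monoxide from a cyclic ketone to a diene, 333 steps: +28.4 kcal/mol, 58%. A next step of this step's class has 4 points to allow for around the class's median: eight of ten or more of its steps keep within that; less far the more downhill that next step is. Oxidised sulfur needs a larger basis than def2-SVP. On the same geometries the more reliable ωB97M-V/def2-TZVP gives this step a barrier of 20.7 kcal/mol and a reaction energy of -25.3 kcal/mol. At ωB97M-V/def2-TZVP the median reaction energy for this step's class would be about -27 kcal/mol in place of -30.6 kcal/mol.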